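`C/[N:1]=[N+:6](\C)[N-:7]C(=O)C(F)(F)F.C[CH:8]=[CH2:5]`

What changes in this ring closure when the methyl group on C8 is swapped for a methylseleno group?

Let us take it slowly, beginning with that single change. The alkene partner carries a methyl group on C8 in one member and a methylseleno group on C8 in the other, and nothing else differs. The molecule it meets is the same in both, `C/N=[N+](\C)[N-]C(=O)C(F)(F)F`. The methyl member is drawn as `C/[N:1]=[N+:6](\C)[N-:7]C(=O)C(F)(F)F.C[CH:8]=[CH2:5]>>C[N:1]1[N:6](C)[N:7](C(=O)C(F)(F)F)[CH2:5][C@H:8]1C`, and the methylseleno member as `C/[N:1]=[N+:6](\C)[N-:7]C(=O)C(F)(F)F.C[Se][CH:8]=[CH2:5]>>C[Se][C@H:8]1[N:1](C)[N:6](C)[N:7](C(=O)C(F)(F)F)[CH2:5]1`.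

Read the drawings atom by atom. N1 and N6 each carry a methyl group, N6 bears the positive formal charge, and N7 bears the negative one along with a carbonyl group that ends in a trifluoromethyl group. On the alkene, C5 is the methylene end and C8 is the carbon with the varied group. In both members N1-C8 forms and N7-C5 forms, while N1-N6 drops to a single bond and C8-C5 drops to a single bond. A ring closes and the formal charges are gone. The varied group therefore stands directly on an atom that gains a bond, and the other new bond goes to the carbon next door.

That leaves some open questions. What does the swap do to the barrier? How far along is each new bond at the transition state? What charge sits on C8, and where does the step end?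

Start with the energy: what follows is electronic energy at ωB97M-V/def2-TZVP on geometries from B3LYP-D3(BJ)/def2-SVP in the gas phase wherever nothing else is named, with each barrier counted from the separated molecules. Each member's transition state is the endo one; the exo paths are not compared here. In the calculation, going from the methyl member to the methylseleno member lowers the barrier in electronic energy above the separated molecules at ωB97M-V/def2-TZVP//B3LYP-D3(BJ)/def2-SVP in the gas phase by 1.2 kcal/mol, from 15.0 kcal/mol to 13.8 kcal/mol.

Now the transition states, and a word on terms: charges are IAO charges and bond orders are Wiberg bond orders in the IAO basis, at B3LYP-D3(BJ)/def2-SVP. The bond to look at next is N1-C8, which reaches the changed atom itself. Here, the two members are about the same in the N1-C8 distance, the charge on N1, the charge on N7 and the charge on C5, all at the transition state. Within the methyl member, N1-C8 at the transition state of the methyl member, 2.14 Å, is longer than N7-C5, 2.10 Å, and at the transition state of the methyl member, N1-C8 and N7-C5 are about equally far along. Within the methylseleno member, N1-C8 at the transition state of the methylseleno member, 2.14 Å, is longer than N7-C5, 2.01 Å.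

Then comes N7-C5, at the neighbouring carbon. Set side by side, N7-C5 at the transition state of the methylseleno member, 2.01 Å, is shorter than that bond at the transition state of the methyl member, 2.10 Å.

What about C8 itself? Across the pair, the charge on C8 at the transition state of the methyl member, -0.12 e, is more positive than that at the transition state of the methylseleno member, -0.29 e.

Where does each saddle point sit on the path? For the two members, the transition state of the methyl member is early, and the transition state of the methylseleno member is central.

Both steps end in the ring as drawn, and the reaction energy in electronic energy between the separate, relaxed molecules of the two sides at ωB97M-V/def2-TZVP//B3LYP-D3(BJ)/def2-SVP in the gas phase for the methyl member, -45.6 kcal/mol, is lower than that for the methylseleno member, -43.1 kcal/mol.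

One other pair of barriers belongs here: the barrier in electronic energy above the separated molecules at B3LYP-D3(BJ)/def2-SVP in the gas phase for the methylseleno member, 4.6 kcal/mol, is lower than that for the methyl member, 6.2 kcal/mol.

Does the barrier go along with the N7-C5 distance at the transition state in this pair?

In this pair the lower barrier in electronic energy above the separated molecules at ωB97M-V/def2-TZVP//B3LYP-D3(BJ)/def2-SVP in the gas phase goes with the shorter N7-C5 distance at the transition state.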